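Problem. The carboxamide `NC(=O)[C@H]1CN1` gives an aziridine and an isocyanic acid unit in one step: `O=[C:5]([NH2:7])[C@H:3]1CN1>>C1N[CH2:3]1.O=[C:5]=[NH:7]`. How high is the barrier of this step, and what position does its transition state take between the two sides? Energies are given in electronic energy at B97-D3/def2-mSVP in the gas phase, unless something else is named, and a barrier is counted from the reactant as the data set optimised it. The energies at B97-D3/def2-mSVP are those of the data set of Grambow, Pattanaik and Green; the set checked that the motion of the imaginary mode fits the bonds that change and reports no path followed down from the saddle point; bond orders, charges and any energy named at B3LYP-D3(BJ)/def2-SVP are ours, on the data set's geometries.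

Solution. The drawn structures fix the bonds. In the reactant the ring carbon C3 carries the amide carbon C5, and C5 carries the amino nitrogen N7 with its hydrogen H7. In the products C3 holds the former H7, and C5 is no longer attached to the ring. So C5-C3 breaks, N7-H7 breaks and C3-H7 forms, while N7-C5 rises to a double bond. The four atoms C3, C5, N7 and H7 are all that take part, so the reacting atoms close a ring of four atoms at the saddle point.

What does this ring look like? The reactant has a C5-C3 distance of 1.51 Å in the reactant as the data set optimised it and an N7-H7 distance of 1.02 Å. The calculation places the hydrogen between its two partners, with 1.32 Å for C3-H7 and 1.39 Å for N7-H7 and 1.87 Å for C5-C3 at the transition state.

How far has each bond come at the saddle point? Here by bond order is meant the Wiberg bond order in the IAO basis, by charge the IAO charge, at B3LYP-D3(BJ)/def2-SVP on the data set's geometries. For the two bonds that break, C5-C3 stands at 50% of its change in bond order at the transition state, and N7-H7 stands at 60% of its change in bond order. For the new bond to hydrogen, C3-H7 stands at 42% of its change in bond order. The bond that stays shows a bond order of 1.53 for N7-C5. Do the three changes go evenly? The calculation gives a synchronicity of 0.91 at the transition state, and on average the three forming and breaking bonds stand at 51% of their change in bond order at the transition state.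

Where does charge collect as the amide carbon is released? The ring carbon carries a charge of -0.08 e on C3 in the reactant as the data set optimised it. At the saddle point the calculation gives a charge of -0.27 e on C3 at the transition state and a charge of 0.32 e on H7.

What position follows for the transition state? By these bond orders, this is a central transition state.

How do the two sides compare in energy? The calculation gives a reaction energy of 5.0 kcal/mol in electronic energy at B97-D3/def2-mSVP in the gas phase (between the two sides as the data set optimised them).

How high is the climb to a four-membered ring in which a carbon-carbon bond and a bond to hydrogen are given up? The calculation gives an 80.8 kcal/mol barrier in electronic energy at B97-D3/def2-mSVP in the gas phase (above the reactant as the data set optimised it). For the back reaction it gives a reverse barrier of 75.8 kcal/mol in electronic energy at B97-D3/def2-mSVP in the gas phase (above the products as the data set optimised them together, as one complex).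

Answer: a barrier of 80.8 kcal/mol in electronic energy at B97-D3/def2-mSVP in the gas phase (above the reactant as the data set optimised it); a central transition state.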